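On seeing the two structures, the forecaster thought of the three nitrogens standing in a row and of the double bond inside a three-membered ring. As drawn, the reaction is `CC(C)[N:4]=[N+:8]=[N-:6].C[C:9]1=[CH:2]C1>>CC(C)[N:4]1[N:8]=[N:6][C@@H:2]2C[C@:9]12C`. N4 bears the isopropyl group, N8 is the middle nitrogen and N6 is the terminal one. C9 bears the methyl group, and C2 bears a hydrogen. Two bonds form, N4-C9 and N6-C2, and the product `CC(C)[N:4]1[N:8]=[N:6][C@@H:2]2C[C@@:9]21C` has a ring of five atoms joined along C9-C2 to the three-membered ring.

The forecaster reasoned that the small ring has already bent the alkene carbons toward the product shape, and that bending them further should cost little. The climb was therefore expected to be an easy one for an addition of this type. The forecaster concluded that the saddle point should come early, with both new bonds still long.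

On the two lengths the forecaster argued from the substituents. It mistook N6 for the more nucleophilic end, which in an azide is the substituted nitrogen N4, and it reasoned that C2 should be the more open and more electrophilic carbon. The N6-C2 contact was thus expected to be the shorter of the two. The forecaster thought that the isopropyl group on N4 and the methyl group on C9 would keep N4-C9 longer, and it expected the difference between the two to be a limited one.

For the calculation the two molecules need names: partner A is `CC(C)[N:4]=[N+:8]=[N-:6]`, which bears N4, N6 and N8, and partner B is `C[C:9]1=[CH:2]C1`, which bears C2 and C9. At the saddle point the reacting atoms form a ring of five atoms, made up of N4, N8, N6, C2 and C9. The geometry comes before any energy. The optimised structure has N4-C9 at 2.24 Å at the transition state. On this length, the forecast of 2.35 Å for N4-C9 was 0.11 Å too long, which counts as a hit. The other contact appears as N6-C2 at 2.24 Å. The forecast of 2.20 Å for N6-C2 was 0.04 Å too short, which counts as a hit. For reference, the finished ring shows N4-C9 at 1.44 Å at the product end of the path and N6-C2 at 1.44 Å.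

How far have the bonds come at this point? A convention is needed to answer: by bond order is meant the Wiberg bond order in the IAO basis, by charge the IAO charge, at B3LYP-D3(BJ)/def2-SVP. Among the new bonds, the bond order of N4-C9 at the transition state, 0.24, and that of N6-C2, 0.28, are about the same. The bonds inside the two reactants can be read beside them, and the calculation finds a bond order of 1.46 for N4-N8 at the transition state, a bond order of 2.13 for N8-N6 and a bond order of 1.58 for C9-C2. Expressed as progress, the two forming bonds have made 25% of their change in bond order on average. As to where the saddle point lies on the path, the blind forecast that the transition state would be early holds: the saddle point is early.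

The energies remain, and they too need a convention: the level is ωB97M-V/def2-TZVP//B3LYP-D3(BJ)/def2-SVP in the gas phase and the energies are given in electronic energy, unless something else is named; a barrier is counted from the complex of the two partners. Each molecule has to be brought into the shape that it has at the saddle point, and for these two costs the electronic distortion energy of partner A at B3LYP-D3(BJ)/def2-SVP in the gas phase, 15.5 kcal/mol, is larger than that of partner B, 6.6 kcal/mol. Set against them is an electronic interaction energy of -12.6 kcal/mol between the two distorted partners at the transition state at B3LYP-D3(BJ)/def2-SVP in the gas phase. The frontier orbitals give a further view of the pair: the gap from the HOMO of partner A to the LUMO of partner B at B3LYP-D3(BJ)/def2-SVP, 7.4 eV, is larger than the gap from the HOMO of partner B to the LUMO of partner A at B3LYP-D3(BJ)/def2-SVP, 5.9 eV. The net transfer of charge is given by a net charge of -0.01 e on partner A at the transition state.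

The overall change along the path is a reaction energy in electronic energy between the minima at the two ends of the path at ωB97M-V/def2-TZVP//B3LYP-D3(BJ)/def2-SVP in the gas phase that comes to -51.0 kcal/mol. What is left is the height of the climb from the complex. Here with the saddle point and the minima on both sides kept as optimised at B3LYP-D3(BJ)/def2-SVP, the barrier in electronic energy above the complex of the two partners in the gas phase comes to 14.0 kcal/mol at B3LYP-D3(BJ)/def2-SVP, 15.9 kcal/mol at B3LYP/6-31G(d), 18.4 kcal/mol at ωB97X-D/6-311+G(d,p), 20.1 kcal/mol at ωB97X-D/def2-TZVP and 18.3 kcal/mol at ωB97M-V/def2-TZVP. Against the last of these values, the blind forecast of 12.0 kcal/mol for the barrier in electronic energy above the complex of the two partners at ωB97M-V/def2-TZVP//B3LYP-D3(BJ)/def2-SVP in the gas phase was 6.3 kcal/mol too low.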